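`[H]/[N:7]=[CH:2]\[CH2:8][CH:9](O)[OH:3]`

What does one methyl group on C2 do to a fragmentation that passes through a ring of six atoms? Let us draw both members. The hydrogen member starts from `[H]/[N:7]=[CH:2]\[CH2:8][CH:9](O)[OH:3]`, the methyl member from `[H]/[N:7]=[C:2](/C)[CH2:8][CH:9](O)[OH:3]`. Everything apart from the group on C2 is drawn alike.

We read the bond changes off the structures. H3 leaves O3 and goes to N7: O3-H3 breaks, N7-H3 forms. C9-C8 breaks, and the molecule comes apart into `[O:3]=[CH:9]O` and an enamine, `[CH2:8]=[CH:2][NH2:7]` for the hydrogen member and `[CH2:8]=[C:2](C)[NH2:7]` for the methyl member. C2 itself gains or gives up no atom. It sits inside the ring, between N7, which receives H3, and C8, which lets go of C9. C2-N7 drops to a single bond, and C8-C2 and C9-O3 each rise to a double bond.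

What is open? How high is the climb in each member? How far has each bond come at the saddle point? Where does each step end?

We need a convention for the energies: unless something else is named, an energy here is an electronic energy at ωB97M-V/def2-TZVP on geometries from B3LYP-D3(BJ)/def2-SVP in the gas phase, and a barrier is counted from the minimum at the reactant end of the path. For the two climbs, the calculation gives that the barrier in electronic energy above the minimum at the reactant end of the path at ωB97M-V/def2-TZVP//B3LYP-D3(BJ)/def2-SVP in the gas phase for the hydrogen member, 36.3 kcal/mol, and that for the methyl member, 35.5 kcal/mol, are about the same. Put as a difference, the calculation gives that the barrier in electronic energy above the minimum at the reactant end of the path at ωB97M-V/def2-TZVP//B3LYP-D3(BJ)/def2-SVP in the gas phase of the methyl member and that of the hydrogen member lie 0.8 kcal/mol apart, which counts as about the same.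

Now the transition states, and a word on the quantities: charges are IAO charges and bond orders are Wiberg bond orders in the IAO basis, at B3LYP-D3(BJ)/def2-SVP. N7 is the direct neighbour of C2, and we ask about the proton transfer. In the calculation, O3-H3 and N7-H3 are about equally far along at the transition state of the hydrogen member. Likewise, at the transition state of the methyl member, O3-H3 and N7-H3 are about equally far along. C8 is the other neighbour of C2, and the bond to ask about is C9-C8. The calculation finds that at the transition state of the methyl member, C9-C8 and O3-H3 are about equally far along. As for the place of the saddle point along the path, the transition state is central in both members. Setting shares and charges side by side, we find that the two members are about the same in the share of its change in bond order that N7-H3 has made, the share of its change in bond order that O3-H3 has made, the share of its change in bond order that C9-C8 has made, the charge on H3, the charge on O3, the charge on C9, the charge on C8 and the charge on N7, all at the transition state.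

That leaves the far end of the path, where the methyl group sits on the new double bond of the enamine. According to the calculation, the reaction energy in electronic energy between the minima at the two ends of the path at ωB97M-V/def2-TZVP//B3LYP-D3(BJ)/def2-SVP in the gas phase for the hydrogen member, -6.5 kcal/mol, is lower than that for the methyl member, -3.7 kcal/mol.

We close with the climbs on the geometries' own footing. There the calculation gives a 28.9 kcal/mol barrier in electronic energy above the minimum at the reactant end of the path at B3LYP-D3(BJ)/def2-SVP in the gas phase for the hydrogen member. Beside it the calculation gives a 28.8 kcal/mol barrier in electronic energy above the minimum at the reactant end of the path at B3LYP-D3(BJ)/def2-SVP in the gas phase for the methyl member.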